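`CC[C@H]1[C@H]([N+](=O)[O-])[C@@:7]2(C)[N:4]=[CH:1][C@@H:5]1[N:2]=[N:6]2>>CC[C@H]1[C@H]([N+](=O)[O-])[C:7](C)=[N:4][CH:1]=[CH:5]1.[N:2]#[N:6]`

`CC(C)[C@H]1[C@H]([N+](=O)[O-])[C@@:7]2(C)[N:4]=[CH:1][C@@H:5]1[N:2]=[N:6]2>>CC(C)[C@H]1[C@H]([N+](=O)[O-])[C:7](C)=[N:4][CH:1]=[CH:5]1.[N:2]#[N:6]`

The two reactions shown share their class: either one, taken from left to right as drawn, is a retro-Diels-Alder loss of dinitrogen from the bridged adduct of an azine and an alkene or allene.

The ethyl member and the isopropyl member share one bridged skeleton on the left-hand side: the bridgehead atoms C5 and C7 are joined by three bridges of two atoms each. One bridge consists of N2 and N6, double-bonded to each other, with N2 on C5 and N6 on C7. A second consists of C1 and N4, also double-bonded to each other, with C1 on C5 and N4 on C7. The third is a pair of saturated carbons. C7 carries a methyl group, and the saturated carbon bonded to C7 carries a nitro group. On the right-hand side of each reaction stand two molecules: dinitrogen, made up of N2 and N6, and a six-membered ring holding C5, C1, N4, C7 and the two saturated carbons. The bonds C7-N6 and N2-C5 are gone. C7-N4 rises to a double bond, and C5-C1 rises to a double bond. N6-N2 rises to a triple bond, and C1-N4 drops to a single bond. The one changed group stands on the saturated carbon bonded to C5: it is an ethyl group in the ethyl member and an isopropyl group in the isopropyl member. On each side, the group is attached next to C5, an atom whose bonds change.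

The structures of reactants and products were optimised once, in the gas phase, and both media use them; right-hand side less left-hand side, taken between the separate, relaxed molecules of the two sides: that is either member's reaction energy; what is compared throughout is the electronic reaction energy at B3LYP-D3(BJ)/def2-SVP; a difference of 1.0 kcal/mol or less is too close to call; above that, the lower reaction energy is the more negative or less positive one. In the gas phase the reaction energy of the ethyl member is -32.4 kcal/mol and that of the isopropyl member -32.5 kcal/mol; the two differ by 0.1 kcal/mol: too close to call. The ethyl member's reaction energy in a conductor-like polarizable continuum model of acetonitrile amounts to -30.2 kcal/mol, the isopropyl member's to -29.0 kcal/mol: a difference of 1.2 kcal/mol, and the ethyl member lies lower. The difference, the isopropyl member's reaction energy less the ethyl member's, is what a formal exchange would cost or give: the isopropyl member's reaction forwards together with the ethyl member's backwards. On going from the gas phase to the conductor-like model of acetonitrile the reaction energy of the ethyl member shifts by +2.2 kcal/mol, the one of the isopropyl member by +3.5 kcal/mol; the difference was -0.1 kcal/mol and becomes +1.2 kcal/mol: a change of 1.3 kcal/mol. Within the class (416 counted pairs from 385 reactions), one reaction energy shifts by 2.4 kcal/mol and a pair's difference by 0.3 kcal/mol (median sizes); in eight pairs out of ten the difference changes by 0.7 kcal/mol at most; a lower member can be named in the gas phase in 191 pairs: in the conductor-like model of acetonitrile the same member is lower in 157, the other in none, and the call is too close in 34; this pair was itself counted for the class. For a pair of the class that was not counted, carry the difference in the gas phase over unchanged; eight times out of ten the difference in the conductor-like model of acetonitrile lies within 0.7 kcal/mol of that; of the 191 ranked pairs the ranking survives in 157; one reaction energy alone shifts by 2.4 kcal/mol in the median, at least double the 0.3 kcal/mol of a difference; the counts compare one setting with the other and give no verdict on the continuum model. This pair: a change of 1.3 kcal/mol in the difference, outside the 0.7 kcal/mol that covers eight pairs in ten; and a ranking is possible in the conductor-like model of acetonitrile (the ethyl member lower) but not in the gas phase.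

How often such an estimate holds was counted on some computed cases of the class; for further cases it may hold less often.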